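What could the forecaster see? It had the structures, the bonds that change, the level and the medium, and it had no number from the calculation. The reaction as drawn is `N=[C:8]=[NH:2].C[C:3](=[O:1])[OH:7]>>C[C:3]([O:1][C:8](=N)[NH2:2])=[O:7]`. As drawn, from left to right, this step is an addition of a carboxylic acid to a carbodiimide over a ring of six, giving the O-acylisourea. Partner A is `N=[C:8]=[NH:2]`, which bears N2 and C8, and partner B is `C[C:3](=[O:1])[OH:7]`, which bears O1, C3, H7 and O7.

What can be read off the drawing? In partner B, O1 is the doubly bonded oxygen on C3, and O7 is the hydroxyl oxygen that bears H7. In partner A, C8 stands between two nitrogens, and N2 is one of them. Two bonds form, C8-O1 and N2-H7, and one breaks, O7-H7. As drawn, C3-O7 rises to a double bond, O1-C3 drops to a single bond, and N2-C8 drops to a single bond.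

The drawing leaves three questions open: how the atoms would meet, how high the climb would be and what the transition state would look like. The forecaster reasoned that the acid would act through both oxygens at once. It expected O1 to attack C8 and O7 to pass H7 to N2. The forecaster thought that C8 should be strongly electrophilic between its two nitrogens. The forecaster reasoned that proton transfer and carbon-oxygen bond formation should assist each other, and it expected a barrier held down by that help. It expected the step to be exothermic, and it reasoned that the transition state should not be late. It expected C8-O1 to be still long at that point, and it pictured H7 roughly midway between N2 and O7. The forecaster judged that the transition state should be central because the heavy atoms and the proton should both have advanced.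

Now the calculation. Before any energy, one thing has to be fixed: unless something else is named, an energy here is an electronic energy at ωB97X-D/def2-TZVP on geometries from B3LYP-D3(BJ)/def2-SVP in the gas phase, and a barrier is counted from the complex of the two partners. Does the step pay at all? The calculation arrives at a reaction energy of -7.5 kcal/mol in electronic energy between the minima at the two ends of the path at ωB97X-D/def2-TZVP//B3LYP-D3(BJ)/def2-SVP in the gas phase.

What does it cost to bring each partner to its shape at the saddle point, and what comes back from their contact? The 19.0 kcal/mol of electronic energy to distort partner A, the 25.8 kcal/mol of electronic energy to distort partner B and the electronic interaction energy of -40.5 kcal/mol between them add up to the barrier of 4.3 kcal/mol in electronic energy above the separated molecules at B3LYP-D3(BJ)/def2-SVP in the gas phase. How high is the barrier from the complex? The path carries a barrier in electronic energy above the complex of the two partners at ωB97X-D/def2-TZVP//B3LYP-D3(BJ)/def2-SVP in the gas phase that comes to 20.8 kcal/mol. The blind forecast of 17.0 kcal/mol for the barrier in electronic energy above the complex of the two partners at ωB97X-D/def2-TZVP//B3LYP-D3(BJ)/def2-SVP in the gas phase lies 3.8 kcal/mol under the calculated value.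

Where do the atoms stand at that point? The proton comes first, since it has to be traced on both of its bonds. The path starts from O7-H7 measuring 0.99 Å at the reactant end of the path and passes through O7-H7 measuring 1.22 Å at the transition state. On the nitrogen side it ends with N2-H7 measuring 1.02 Å at the product end of the path and passes through N2-H7 measuring 1.25 Å at the transition state. The forecast of 1.35 Å for N2-H7 is 0.10 Å longer than the calculated value and counts as a hit. The new bond to C8 finishes with C8-O1 measuring 1.41 Å at the product end of the path, reached by way of C8-O1 measuring 1.96 Å at the transition state. On this bond, the forecast of 1.85 Å for C8-O1 is 0.11 Å shorter than the calculated value and counts as a hit.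

Lengths are one measure, and the electrons need another. The bond orders are of Wiberg's kind, in the IAO basis and the charges are IAO charges, at B3LYP-D3(BJ)/def2-SVP. Which way has charge moved between the partners? Partner A has given up 0.08 e of charge at the transition state, and partner B has taken up 0.08 e of charge at the transition state. For the frontier orbitals, the gap from the HOMO of partner B to the LUMO of partner A at B3LYP-D3(BJ)/def2-SVP, 8.3 eV, is larger than the gap from the HOMO of partner A to the LUMO of partner B at B3LYP-D3(BJ)/def2-SVP, 7.9 eV.

How far has each bond come? The bonds that form or break carry a bond order of 0.47 for N2-H7 at the transition state, a bond order of 0.32 for C8-O1 and a bond order of 0.41 for O7-H7. Around the carbons stand a bond order of 1.40 for C3-O7, a bond order of 1.53 for N2-C8 and a bond order of 1.46 for O1-C3. Measured against the whole change, N2-H7 stands at 49% of its change in bond order, and O7-H7 stands at 48% of its change in bond order. C8-O1 stands at 34% of its change in bond order. On average the three forming and breaking bonds stand at 44% of their change in bond order. For the proton, at the transition state, N2-H7 and O7-H7 are about equally far along, and along the path N2-H7 and O7-H7 change together. The path has a single stage.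

And the look of the transition state? The blind forecast that the transition state would be central holds: the saddle point is central.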